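`C1COC(/[CH:3]=[CH:6]/[O:5][CH2:9][C:1]#[CH:2])O1>>C1COC([C@H:3]([CH:2]=[C:1]=[CH2:9])[CH:6]=[O:5])O1`

`CCOC(=O)/[CH:3]=[CH:6]/[O:5][CH2:9][C:1]#[CH:2]>>CCOC(=O)[C@H:3]([CH:2]=[C:1]=[CH2:9])[CH:6]=[O:5]`

The pair shown is made of two reactions of a single class: from left to right as drawn, a propargyl Claisen-type [3,3]-sigmatropic rearrangement to an allene each time.

The 1,3-dioxolan-2-yl member and the ethoxycarbonyl member share one chain of six labelled atoms: C3, C6, O5, C9, C1, C2. On each left-hand side, the carbon-carbon double bond C3-C6 carries O5 on C6, O5 is joined to the methylene carbon C9, and C9 bears the alkyne C1-C2. Each right-hand side is one molecule as well, holding an aldehyde and an allene. C3-C2 is the new bond, and O5-C9 is lost. C6-O5 rises to a double bond, the carbonyl of the aldehyde. C9-C1 rises to a double bond, and C3-C6 drops to a single bond. C1-C2, a triple bond on the left-hand side, is a double bond on the right-hand side, and C2, C1 and C9 make up the allene. The one group that is changed stands directly on C3, an atom whose bonds change, on both sides. In the 1,3-dioxolan-2-yl member it is a five-membered ring attached through the carbon between its two oxygens; in the ethoxycarbonyl member it is an ester group attached through its carbonyl carbon. On the right-hand side, C3 bears that group, C6, C2 and one hydrogen.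

Reactants and products keep the structures optimised at B3LYP-D3(BJ)/def2-SVP, where their harmonic frequencies are computed as well; a difference of 1.0 kcal/mol or less is too close to call; above that, the lower reaction energy is the more negative or less positive one; one definition serves both members: right-hand side less left-hand side, taken between the reactant and the product, each at its lowest located minimum; the level B3LYP-D3(BJ)/def2-SVP and the gas phase are common to the four reaction energies; each free energy is that of ideal gases at 1 atm and 298.15 K. The reaction energies in electronic energy are -23.9 kcal/mol (the 1,3-dioxolan-2-yl member) and -15.9 kcal/mol (the ethoxycarbonyl member): a difference of 8.0 kcal/mol, and the 1,3-dioxolan-2-yl member lies lower. The 1,3-dioxolan-2-yl member's reaction energy in free energy amounts to -25.3 kcal/mol, the ethoxycarbonyl member's to -18.2 kcal/mol, so that the 1,3-dioxolan-2-yl member lies 7.1 kcal/mol lower. The ethoxycarbonyl member's reaction energy less the 1,3-dioxolan-2-yl member's equals the energy of an exchange on paper, in which the ethoxycarbonyl member's reaction runs forwards and the 1,3-dioxolan-2-yl member's backwards. As the kind of energy changes, the 1,3-dioxolan-2-yl member's reaction energy shifts by -1.4 kcal/mol, the ethoxycarbonyl member's by -2.3 kcal/mol; the difference reads +8.0 kcal/mol in electronic energy and +7.1 kcal/mol in free energy and so changes by 0.9 kcal/mol. For this class the count runs over 79 pairs, which draw on 54 reactions: a pair's difference changes by a median of 0.9 kcal/mol, against 1.2 kcal/mol for a reaction energy alone, both as sizes; in eight pairs out of ten the change is 1.5 kcal/mol or less; a lower member is named in electronic energy in 69 pairs; in free energy that member stays lower in 67, gives way in none, and the call is too close in 2; this pair is part of that count. For a pair of the class that was not counted, the difference in free energy can be put equal to the one in electronic energy, a rule that is off by 1.5 kcal/mol or less eight times out of ten; in 67 of the 69 ranked pairs the lower member stays the same; for a single reaction energy the median shift is 1.2 kcal/mol, above the difference's 0.9 kcal/mol yet under two times that; agreement between the two settings is counted; the accuracy of the harmonic treatment is a separate matter. This pair: a change of 0.9 kcal/mol in the difference, within the 1.5 kcal/mol that covers eight pairs in ten; and the 1,3-dioxolan-2-yl member keeps the lower reaction energy from electronic energy to free energy.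

How often such an estimate holds was counted on some computed cases of the class; for further cases it may hold less often.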